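How high is the barrier when this amide turns? Look first at the drawing: `O=C1NC(=O)C(c2c[nH]c3ccccc23)=C1c1cc(N2C[CH2:4][N:7]([C:2](=[O:1])[CH2:6][Br:3])[CH2:5]C2)ccc1C(F)(F)F`. A neural network potential named OrbMol v2 gave both energies and geometries. Now read the structure part by part. A maleimide ring carries an indole on one of its alkene carbons and a benzene ring on the other. That benzene ring holds a trifluoromethyl group and a piperazine ring, attached through one ring nitrogen. The far nitrogen of the piperazine, N7, carries the part you care about: the carbonyl carbon C2 with its oxygen O1, and beyond it the methylene carbon C6 bearing Br3. Beside N7 sit the ring carbons C4 and C5. Everything else hangs from the far end of the piperazine and rides along. No bond forms or breaks: this is a rotation around the bond from carbon to nitrogen of a tertiary amide. Which ring carbons change sides? C5 and C4 trade places: C5 is on the side of O1 before the turn, C4 after the turn. Is either end special? The drawing makes C5 and C4 equivalent: the two ends differ only in how the rest is folded.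

Take the shape at each stage: before the turn, at the transition state, after the turn. Where do the ring carbons stand midway? At the transition state C5 and C4 straddle the carbonyl plane and lean toward O1. Now read the angles that tie O1 to each ring carbon. At the transition state the dihedral angle O1-C2-N7-C4 comes to 63°; it is about -175° before the turn and about 5° after the turn. The torsion angle O1-C2-N7-C5 reads -62° in the transition structure, against about 0° before the turn and about -175° after the turn. What happens to the axis itself? C2-N7 passes from 1.36 Å before the turn to 1.43 Å at the saddle and to 1.36 Å after the turn. And the carbonyl bond? C2-O1 is 1.20 Å at the saddle, against 1.22 Å before the turn and 1.22 Å after the turn. What does the nitrogen do? The total of the bond angles around N7 moves from 360° through about 335° at the saddle to 360°. Does the arm carrying the bromine sit still? C2-C6 turns as well on the way. Before the turn the torsion N7-C2-C6-Br3 is about -80°, at the transition state 65°, after the turn about 70°. What about the length of that bond? C2-C6 runs from 1.52 Å before the turn to 1.51 Å in the transition structure and to 1.52 Å after the turn.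

Now the energies. Numbers mean gas-phase electronic energy, counted from the starting form. The path passes over a saddle point 18.1 kcal/mol above the start. The path was traced from one initial conformer. Which end lies lower? End minus start is 0.3 kcal/mol, too little to call one the lower. Only one of the two ways over the top was followed. Keep in mind where these figures come from. OrbMol v2 was trained to match ωB97M-V with def2-TZVPD.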